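The diene `[CH2:6]=[CH:4][C:5](=[CH2:2])C(F)(F)F` carries a trifluoromethyl group on C5, an inner carbon, and ends in the two methylene carbons C2 and C6. The alkene partner `CC(=O)/[CH:3]=[CH:1]/Cl` bears an acetyl group on C3 and a chlorine on C1. As drawn, C6-C1 forms and C2-C3 forms, C4-C6, C2-C5 and C1-C3 drop to single bonds, C4-C5 rises to a double bond, and the product `CC(=O)[C@H]1CC(C(F)(F)F)=CC[C@@H]1Cl` is a cyclohexene with acetyl and chlorine on neighbouring saturated carbons. At the transition state the reacting atoms form a ring of six atoms, endo, with the diene s-cis.

The forecaster reasoned that the acetyl group makes the alkene a good electron-poor partner. It reasoned that the trifluoromethyl group makes the diene electron-poor as well, so that the match of the two partners should be weakened. The barrier was therefore expected to lie above that of a simple diene with an enone. For the reaction energy the forecaster reasoned that two pi bonds become two sigma bonds, with a release of energy that should be trimmed by the adjacent substituents and by the enone's lost conjugation.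

For the energies that follow, the level is ωB97M-V/def2-TZVP//B3LYP-D3(BJ)/def2-SVP in the gas phase and the energies are given in electronic energy, unless something else is named; a barrier is counted from the separated molecules. For this saddle point the calculation gives a barrier in electronic energy above the separated molecules at ωB97M-V/def2-TZVP//B3LYP-D3(BJ)/def2-SVP in the gas phase that comes to 15.6 kcal/mol. On the height of the barrier, the blind forecast of 23.0 kcal/mol for the barrier in electronic energy above the separated molecules at ωB97M-V/def2-TZVP//B3LYP-D3(BJ)/def2-SVP in the gas phase came out 7.4 kcal/mol too high. The product side lies at a reaction energy in electronic energy between the separate, relaxed molecules of the two sides at ωB97M-V/def2-TZVP//B3LYP-D3(BJ)/def2-SVP in the gas phase that comes to -51.7 kcal/mol. The blind forecast of -36.0 kcal/mol for the reaction energy in electronic energy between the separate, relaxed molecules of the two sides at ωB97M-V/def2-TZVP//B3LYP-D3(BJ)/def2-SVP in the gas phase came out 15.7 kcal/mol too high.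

The same saddle point can be quoted in other kinds of energy. With zero-point energy one finds a barrier in electronic energy with zero-point energy above the separated molecules at ωB97M-V/def2-TZVP//B3LYP-D3(BJ)/def2-SVP in the gas phase that comes to 17.2 kcal/mol, and the thermal terms lead to a barrier in enthalpy above the separated molecules at ωB97M-V/def2-TZVP//B3LYP-D3(BJ)/def2-SVP in the gas phase that comes to 16.4 kcal/mol. The free energy of activation is the free-energy difference between the transition state and its reference, with the entropy term at the chosen temperature and standard state included. Its value here is a barrier in free energy (harmonic, 1 atm) above the separated molecules at ωB97M-V/def2-TZVP//B3LYP-D3(BJ)/def2-SVP in the gas phase that comes to 30.8 kcal/mol. Treating the low modes differently yields a barrier in free energy (low modes after Grimme, 1 atm) above the separated molecules at ωB97M-V/def2-TZVP//B3LYP-D3(BJ)/def2-SVP in the gas phase that comes to 31.6 kcal/mol. Changing the standard state of the harmonic value leaves a barrier in free energy (harmonic, 1 M) above the separated molecules at ωB97M-V/def2-TZVP//B3LYP-D3(BJ)/def2-SVP in the gas phase that comes to 28.9 kcal/mol.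

The level of theory is the remaining variable, on unchanged geometries: the barrier in electronic energy above the separated molecules in the gas phase, always with the saddle point and the minima on both sides as optimised at B3LYP-D3(BJ)/def2-SVP, comes to 8.5 kcal/mol at B3LYP-D3(BJ)/def2-SVP, 20.4 kcal/mol at B3LYP/6-31G(d), 12.6 kcal/mol at M06-2X/6-311+G(d,p), 7.2 kcal/mol at PBE0-D3(BJ)/def2-SVP and 15.6 kcal/mol at ωB97M-V/def2-TZVP. Against the geometry's own level, going from B3LYP-D3(BJ)/def2-SVP to B3LYP/6-31G(d)//B3LYP-D3(BJ)/def2-SVP, in electronic energy in the gas phase, raises the barrier, counted from the separated molecules, by 11.9 kcal/mol. Likewise, going from B3LYP-D3(BJ)/def2-SVP to M06-2X/6-311+G(d,p)//B3LYP-D3(BJ)/def2-SVP, in electronic energy in the gas phase, raises the barrier, counted from the separated molecules, by 4.1 kcal/mol. Finally, going from B3LYP-D3(BJ)/def2-SVP to PBE0-D3(BJ)/def2-SVP//B3LYP-D3(BJ)/def2-SVP, in electronic energy in the gas phase, lowers the barrier, counted from the separated molecules, by 1.4 kcal/mol.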